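`[H]/N=[C:3](\[N:6]=[C:2](\N)O)[NH:8]N`

The bonds to be made and broken here both run to N8, namely N8-C2 and N8-C3, in the step `[H]/N=[C:3](\[N:6]=[C:2](\N)O)[NH:8]N>>N=[C:3]=[N:6][C@:2](N)(O)[NH:8]N`. The steps of one class all share one pattern of changing bonds between the same elements; in this step a carbon-nitrogen bond forms, a carbon-nitrogen bond breaks, a carbon-nitrogen single bond becomes a double bond and a carbon-nitrogen double bond becomes a single bond; the members are steps that start from one molecule, taken from a public data set and computed anew. The class takes in which changing bonds share an atom and leaves out all else in a structure; in size the members go up to 10 non-hydrogen atoms. The reactant is an open chain with no ring, built around the three atoms C3, N6 and C2. As drawn, C3 carries a double bond to an imine nitrogen, a single bond to N6 and a single bond to N8. N6 bears no hydrogen and has a double bond to C2. C2 also holds an amino group and a hydroxyl group. N8 bears one hydrogen and a terminal amino group, and it is the inner nitrogen of a hydrazinyl group. The step shifts this hydrazinyl group from C3 to C2, across N6. N8-C2 forms and N8-C3 breaks. C2-N6 drops to a single bond, and C3-N6 rises to a double bond. At the saddle point the reacting atoms N8, C2, N6 and C3 form a ring of four atoms. The product is a carbodiimide: C3 now bears two double bonds and nothing else, and C2 is a saturated stereocentre carrying N6, N8, an amino group and a hydroxyl group. Both barriers are electronic energies in the gas phase, counted from the minimum at the reactant end of the path, on geometries from B3LYP-D3(BJ)/def2-SVP. At B3LYP-D3(BJ)/def2-SVP this step's barrier is 49.4 kcal/mol, at ωB97M-V/def2-TZVP 43.8 kcal/mol: a move by -5.6 kcal/mol. That move has a median of -1.3 kcal/mol in its class (116 steps computed alike) and runs from -3.4 kcal/mol to +0.4 kcal/mol in eight of ten: this step lies under the lower end of that span. The class's median move, -1.3 kcal/mol, is smaller than the allowance, so it is the allowance that counts; for a next step computed alike expect the barrier at ωB97M-V/def2-TZVP within 2.1 kcal/mol of its barrier at B3LYP-D3(BJ)/def2-SVP plus the class's median: the sum lay that near in eight of ten or more of the steps counted. This step's own barriers, 49.4 kcal/mol at B3LYP-D3(BJ)/def2-SVP and 43.8 kcal/mol at ωB97M-V/def2-TZVP, differ by 5.6 kcal/mol; with the median added the sum reads 48.1 kcal/mol and misses by 4.3 kcal/mol: outside the allowance. The 116 steps counted include this step.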